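In `[N-:2]=[N+:6]=[O:3].CC(C)C[CH:7]=[CH2:5]>>CC(C)C[C@@H:7]1[N:2]=[N:6][O:3][CH2:5]1` the job is to make two bonds, O3-C5 and N2-C7, while O3-N6 drops to a single bond and C5-C7 drops to a single bond; the drawing breaks no bond outright. One partner is nitrous oxide, a chain of three atoms with N2 at one end, N6 in the middle and O3 at the other end. As drawn, N2 carries the formal minus charge, N6 carries the formal plus charge, and O3 is uncharged. The other partner is a terminal alkene. C5 is its methylene end, with two hydrogens and nothing else on it, and C7 carries one hydrogen and an isobutyl group. That group reaches C7 through its own methylene carbon, and the next carbon out is the branch point, with two methyl groups on it. The product has a new five-membered ring, and C7 is now a stereocentre bearing a ring nitrogen, a ring carbon, the isobutyl group and one hydrogen.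

This reaction's class has a card (a summary in numbers, counted over reactions of one class), which rests on 33 reactions of our own computing; each is, as drawn, a 1,3-dipolar cycloaddition of nitrous oxide to an alkene; they all pair nitrous oxide with N-allylmaleimide, or a monosubstituted or 1,1-disubstituted alkene; of each the card counts the path that bonds the substituted carbon of the alkene to the nitrogen end of the dipole. The setting: electronic energy, ωB97M-V/def2-TZVP//B3LYP-D3(BJ)/def2-SVP, the gas phase; a barrier is measured from the separated molecules. The card's median barrier is 28.8 kcal/mol, and eight of ten of its barriers lie between 27.2 kcal/mol and 31.8 kcal/mol. The card checks itself: one member is left out and estimated by the median of the rest, and so each in turn; the mean miss is 1.6 kcal/mol, and for 73% of the members the estimate comes within two kcal/mol. Without this reaction in the count the card's median, its estimate, is 28.8 kcal/mol. This reaction's own calculation finds a barrier of 28.8 kcal/mol. This reaction's barrier falls inside the span of eight of ten of the card's barriers. The estimate meets the calculated barrier to the tenth; the card's mean error is 1.6 kcal/mol. At the saddle point, for O3-C5 the card's middle eight tenths run from 1.97 Å to 2.07 Å, the card's estimate is 2.01 Å, the calculated length 2.06 Å; for N2-C7 the card's middle eight tenths run from 2.02 Å to 2.07 Å, the card's estimate is 2.05 Å, the calculated length 2.02 Å.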